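What does the step `C[N@+:2](c1cccc([N+](=O)[O-])c1)([CH2:3][C:9]#[CH:5])[O-:8]>>C[N:2](c1cccc([N+](=O)[O-])c1)[O:8][CH:5]=[C:9]=[CH2:3]` do to its atoms and bonds, and what does the calculation give for it? C5-O8 has to be made and N2-C3 has to be broken. As drawn, from left to right, this step is a [2,3] shift of propargylamine N-oxides to O-allenyl hydroxylamines. The reactant is a propargylamine N-oxide. Its N2 carries four groups: a methyl group, a phenyl ring with a nitro group meta to N2, the propargyl methylene C3, and the oxygen O8. N2 bears a formal positive charge and O8 a formal negative charge, and the drawing fixes the configuration at N2. From C3 the chain runs to C9, and C9 is joined by a triple bond to C5, the alkyne end, which has one hydrogen. The product is an O-allenyl hydroxylamine. Its N2 is neutral and carries three groups: the methyl group, the nitrophenyl ring and O8. O8 is neutral as well and is bonded to N2 and C5. The three carbons form an allene, with C5 at one end, C9 in the middle and C3 at the other end. C5 bears one hydrogen and O8, while C3 is a methylene end with two hydrogens. On the product side, the link between the nitrogen part and the three-carbon chain runs through O8 to C5. C9-C3, a single bond in the reactant, rises to a double bond. C5-C9, a triple bond in the reactant, is a double bond in the product. The energies are electronic, in the gas phase; the geometries come from B3LYP-D3(BJ)/def2-SVP and stay the same at both levels; a reaction energy is the difference between the reactant and the product, each at its lowest located minimum. At B3LYP-D3(BJ)/def2-SVP this step's reaction energy is -26.6 kcal/mol; at B3LYP-D3(BJ)/def2-TZVP it is -21.7 kcal/mol, a shift of +4.9 kcal/mol. Within the class, over 36 counted steps, the median shift is +4.8 kcal/mol and eight of ten fall between +4.1 kcal/mol and +6.2 kcal/mol; among those counted, this step lies inside that span. For a further step of this class, add 4.8 kcal/mol to its reaction energy at B3LYP-D3(BJ)/def2-SVP to estimate the one at B3LYP-D3(BJ)/def2-TZVP, allowing 1.4 kcal/mol, that span's farthest reach from its median; that margin is on the change of level alone. On this step: -26.6 kcal/mol plus 4.8 kcal/mol gives -21.8 kcal/mol; the calculation at B3LYP-D3(BJ)/def2-TZVP has -21.7 kcal/mol, 0.1 kcal/mol away, inside the margin; taken over unchanged, the value at B3LYP-D3(BJ)/def2-SVP would lie 4.9 kcal/mol from the one at B3LYP-D3(BJ)/def2-TZVP.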